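We start with the drawing on the board: `Fc1ccccc1[C:4]#[N+:3][S-:6].C[C:8]#[C:7]CO>>C[c:8]1[s:6][n:3][c:4](-c2ccccc2F)[c:7]1CO`. C4 is the nitrile carbon, and it carries a phenyl ring with fluorine on the ring carbon next to the point of attachment. N3 stands between C4 and S6, with a formal positive charge on N3 and a formal negative charge on S6. On the alkyne, C8 carries a methyl group and C7 carries a hydroxymethyl group. The two new bonds are C4-C7 and S6-C8, and on the right they close a five-membered ring of C4, N3, S6, C8 and C7.

As drawn, from left to right, this step is a 1,3-dipolar cycloaddition of a nitrile sulfide to an alkyne.

We have two questions. How high is the saddle point of this step, and what is the reaction energy? And what number does each level of theory give for the same structures? The saddle point and the minima on both sides are optimised at one level, B3LYP-D3(BJ)/def2-SVP, and every other level here is a single point on those structures. The level is B3LYP-D3(BJ)/def2-SVP in the gas phase and the energies are given in electronic energy, unless something else is named; a barrier is counted from the separated molecules.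

The optimised saddle point lies behind a barrier of 8.2 kcal/mol in electronic energy above the separated molecules at B3LYP-D3(BJ)/def2-SVP in the gas phase. From the left side of the drawing to the right, the calculation finds a reaction energy in electronic energy between the separate, relaxed molecules of the two sides at B3LYP-D3(BJ)/def2-SVP in the gas phase that comes to -80.4 kcal/mol.

What do we get if we take the dispersion term away and leave the basis set alone? The single point on the saddle point gives a barrier of 17.5 kcal/mol in electronic energy above the separated molecules at B3LYP/def2-SVP//B3LYP-D3(BJ)/def2-SVP in the gas phase. The two sides of the drawing are separated by a reaction energy in electronic energy between the separate, relaxed molecules of the two sides at B3LYP/def2-SVP//B3LYP-D3(BJ)/def2-SVP in the gas phase that comes to -69.9 kcal/mol. At B3LYP-D3(BJ)/def2-SVP, in electronic energy, the D3(BJ) dispersion term lowers the barrier, counted from the separated molecules, by 9.3 kcal/mol.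

Next we swap the basis set and still leave out the dispersion term. This single point brings a barrier of 17.3 kcal/mol in electronic energy above the separated molecules at B3LYP/6-31G(d)//B3LYP-D3(BJ)/def2-SVP in the gas phase. For the whole step it has a reaction energy in electronic energy between the separate, relaxed molecules of the two sides at B3LYP/6-31G(d)//B3LYP-D3(BJ)/def2-SVP in the gas phase that comes to -70.5 kcal/mol. Set against B3LYP-D3(BJ)/def2-SVP, B3LYP/6-31G(d)//B3LYP-D3(BJ)/def2-SVP raises the barrier, counted from the separated molecules, by 9.1 kcal/mol, both in electronic energy in the gas phase.

Two further levels remain. The first of them, on the original basis set, offers a barrier of 8.0 kcal/mol in electronic energy above the separated molecules at PBE0-D3(BJ)/def2-SVP//B3LYP-D3(BJ)/def2-SVP in the gas phase. Across the step it shows a reaction energy in electronic energy between the separate, relaxed molecules of the two sides at PBE0-D3(BJ)/def2-SVP//B3LYP-D3(BJ)/def2-SVP in the gas phase that comes to -90.3 kcal/mol. Set against B3LYP-D3(BJ)/def2-SVP, PBE0-D3(BJ)/def2-SVP//B3LYP-D3(BJ)/def2-SVP moves the barrier, counted from the separated molecules, by 0.2 kcal/mol, which counts as about the same, both in electronic energy in the gas phase.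

The last level brings its own basis set, and with it the saddle point carries a barrier of 12.2 kcal/mol in electronic energy above the separated molecules at ωB97M-V/def2-TZVP//B3LYP-D3(BJ)/def2-SVP in the gas phase. Between the two sides we now have a reaction energy in electronic energy between the separate, relaxed molecules of the two sides at ωB97M-V/def2-TZVP//B3LYP-D3(BJ)/def2-SVP in the gas phase that comes to -87.2 kcal/mol. Set against B3LYP-D3(BJ)/def2-SVP, ωB97M-V/def2-TZVP//B3LYP-D3(BJ)/def2-SVP raises the barrier, counted from the separated molecules, by 4.0 kcal/mol, both in electronic energy in the gas phase.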